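Four paths start from the same two molecules, the diene `Cl[C:7]1=[CH:4]C[CH:9]=[CH:2]1` and the aldehyde `Clc1ccccc1[CH:8]=[O:6]`. Before any number, read the drawings. The diene is a five-membered ring, and its reacting ends are C4 and C9. C4 is bonded to C7, the carbon that bears the chlorine, while C9 is bonded to C2. The aldehyde offers C8 and O6, and C8 carries the benzene ring with its chlorine.

Two bonds form on every path, and the first fork lies in which diene end takes which aldehyde atom. On the para paths, drawn as `Cl[C:7]1=[CH:4]C[CH:9]=[CH:2]1.Clc1ccccc1[CH:8]=[O:6]>>Clc1ccccc1[C@H:8]1[C@@H:9]2C[C@@H:4]([C:7](Cl)=[CH:2]2)[O:6]1`, C9-C8 and C4-O6 form. On the meta paths, drawn as `Cl[C:7]1=[CH:4]C[CH:9]=[CH:2]1.Clc1ccccc1[CH:8]=[O:6]>>Clc1ccccc1[C@H:8]1[C@H:4]2C[C@H:9]([CH:2]=[C:7]2Cl)[O:6]1`, C4-C8 and C9-O6 form. Either way, C8-O6 drops to a single bond, C7-C4 and C9-C2 drop to single bonds, and C2-C7 rises to a double bond. The product is a bicycle with three bridges between C4 and C9: the methylene carbon, C7 with C2, and O6 with C8. On the para paths the oxygen ends up on the carbon bonded to C7, and on the meta paths C8 does.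

The second fork goes by name, endo or exo, and gives four products that differ in stereochemistry. The endo para path ends in `ClC1=C[C@H]2C[C@@H]1O[C@H]2c1ccccc1Cl`, the exo para path in `ClC1=C[C@H]2C[C@@H]1O[C@@H]2c1ccccc1Cl`, the exo meta path in `ClC1=C[C@H]2C[C@@H]1[C@H](c1ccccc1Cl)O2` and the endo meta path in `ClC1=C[C@@H]2C[C@H]1[C@H](c1ccccc1Cl)O2`.

That leaves two questions for the bench chemist. How far has each new bond come at each transition state? And how high is each barrier from the shared start?

Every transition state has the reacting atoms in a ring of six atoms. To follow the new bonds, note that bond orders are Wiberg bond orders in the IAO basis, at B3LYP-D3(BJ)/def2-SVP. The endo para path has C9-C8 at 2.04 Å and C4-O6 at 1.94 Å at the transition state of the endo para path. In that structure, C9-C8 stands at 51% of its change in bond order, and C4-O6 stands at 46% of its change in bond order. The exo para path makes the same pair of bonds and shows C9-C8 at 2.03 Å and C4-O6 at 1.97 Å at the transition state of the exo para path. Here, C9-C8 stands at 52% of its change in bond order, and C4-O6 stands at 45% of its change in bond order.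

Now the meta pair. The exo meta path comes with C4-C8 at 1.97 Å and C9-O6 at 2.05 Å at the transition state of the exo meta path. On this path, C4-C8 stands at 54% of its change in bond order, and C9-O6 stands at 39% of its change in bond order. The endo meta path has C4-C8 at 1.99 Å and C9-O6 at 2.00 Å at the transition state of the endo meta path. In this structure, C4-C8 stands at 53% of its change in bond order, and C9-O6 stands at 41% of its change in bond order.

Next come the heights of these four structures. Here the level is ωB97M-V/def2-TZVP//B3LYP-D3(BJ)/def2-SVP in the gas phase, energies are told in electronic energy and a barrier is measured from the separated molecules, save where something else is named. All four barriers count from the shared start: in rising order of the barrier in electronic energy above the separated molecules at ωB97M-V/def2-TZVP//B3LYP-D3(BJ)/def2-SVP in the gas phase: the endo meta path, 15.7 kcal/mol; the exo meta path, 17.3 kcal/mol; the endo para path, 18.4 kcal/mol; the exo para path, 20.1 kcal/mol.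

Setting the two meta paths side by side, the endo meta path is favoured over the exo meta path, of the paths computed. In numbers, the barrier in electronic energy above the separated molecules at ωB97M-V/def2-TZVP//B3LYP-D3(BJ)/def2-SVP in the gas phase of the endo meta path lies 1.6 kcal/mol below that of the exo meta path. Against the para paths, the barrier in electronic energy above the separated molecules at ωB97M-V/def2-TZVP//B3LYP-D3(BJ)/def2-SVP in the gas phase of the endo meta path lies 2.7 kcal/mol below that of the endo para path. Likewise, the barrier in electronic energy above the separated molecules at ωB97M-V/def2-TZVP//B3LYP-D3(BJ)/def2-SVP in the gas phase of the endo meta path lies 4.4 kcal/mol below that of the exo para path. The series as a whole shows a range of 4.4 kcal/mol between the lowest and the highest value of the barrier in electronic energy above the separated molecules at ωB97M-V/def2-TZVP//B3LYP-D3(BJ)/def2-SVP in the gas phase in the series.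

What sets these transition states apart? Where do they lie along their paths? The transition state is central in all four paths. And how do the two new bonds stand against each other? C9-C8 and C4-O6 are about equally far along at the transition state of the endo para path. At the transition state of the exo meta path, C4-C8 is further along than C9-O6.

Now the products. The endo para path has a reaction energy on the endo para path of -12.9 kcal/mol in electronic energy between the separate, relaxed molecules of the two sides at ωB97M-V/def2-TZVP//B3LYP-D3(BJ)/def2-SVP in the gas phase. The exo para path shows a reaction energy on the exo para path of -12.1 kcal/mol in electronic energy between the separate, relaxed molecules of the two sides at ωB97M-V/def2-TZVP//B3LYP-D3(BJ)/def2-SVP in the gas phase. The exo meta path has a reaction energy on the exo meta path of -12.7 kcal/mol in electronic energy between the separate, relaxed molecules of the two sides at ωB97M-V/def2-TZVP//B3LYP-D3(BJ)/def2-SVP in the gas phase. The endo meta path shows a reaction energy on the endo meta path of -13.4 kcal/mol in electronic energy between the separate, relaxed molecules of the two sides at ωB97M-V/def2-TZVP//B3LYP-D3(BJ)/def2-SVP in the gas phase.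

One further set of barriers stands beside these. The endo para path has a barrier on the endo para path of 14.8 kcal/mol in electronic energy above the separated molecules at B3LYP-D3(BJ)/def2-SVP in the gas phase. The exo para path shows a barrier on the exo para path of 16.9 kcal/mol in electronic energy above the separated molecules at B3LYP-D3(BJ)/def2-SVP in the gas phase. The exo meta path has a barrier on the exo meta path of 14.1 kcal/mol in electronic energy above the separated molecules at B3LYP-D3(BJ)/def2-SVP in the gas phase. The endo meta path shows a barrier on the endo meta path of 11.9 kcal/mol in electronic energy above the separated molecules at B3LYP-D3(BJ)/def2-SVP in the gas phase.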